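Which bonds change in `C1CC1[S-:2].C[S:8][S:9]c1ccc(F)cc1>>C[S:8][S:2]C1CC1.Fc1ccc([S-:9])cc1`, which partner gives electrons, and how high is the barrier?

Good question; let us go through it slowly, and the frontier orbitals come first. Partner A is `[S-:2]C1CC1`, which bears S2, and partner B is `C[S:8][S:9]c1ccc(F)cc1`, which bears S8 and S9. For partner A the calculation places the HOMO of partner A at -4.9 eV at B3LYP-D3(BJ)/ma-def2-SVP (with p functions on hydrogen) and the LUMO of partner A at 0.5 eV at B3LYP-D3(BJ)/ma-def2-SVP (with p functions on hydrogen). Partner B has the HOMO of partner B at -6.3 eV at B3LYP-D3(BJ)/ma-def2-SVP (with p functions on hydrogen) and the LUMO of partner B at -1.2 eV at B3LYP-D3(BJ)/ma-def2-SVP (with p functions on hydrogen). Two pairings of a filled orbital with an empty one are open here, one in each direction. Which of them has the narrower gap? The gap from the HOMO of partner A to the LUMO of partner B at B3LYP-D3(BJ)/ma-def2-SVP (with p functions on hydrogen), 3.7 eV, is smaller than the gap from the HOMO of partner B to the LUMO of partner A at B3LYP-D3(BJ)/ma-def2-SVP (with p functions on hydrogen), 6.9 eV.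

Keep that in mind and look at the drawing. Partner A holds a ring of three carbons. S2 is bonded to that ring and carries the negative charge. In partner B, S8 bears a methyl group, and S9 bears a benzene ring with a fluorine atom opposite the sulfur. In the products, S2 is bonded to S8, and S9 carries the negative charge. So S2-S8 forms and S8-S9 breaks, and both changes happen at S8. As drawn, from left to right, this step is a thiol-disulfide exchange, in which a thiolate attacks one sulfur of a disulfide and the other sulfur leaves as a thiolate. This calculation treats one thiolate anion and one disulfide in a continuum model of the solvent, with no explicit solvent molecule and with no thiol or added base.

Along what line does S2 come in, and how long are the two bonds at the saddle point? The optimised structure has lengths of 2.69 Å for S2-S8 and 2.33 Å for S8-S9 at the transition state and an angle S2-S8-S9 of 173° at the transition state. For comparison, the ends of the path have S8-S9 at 2.08 Å at the reactant end of the path and S2-S8 at 2.10 Å at the product end of the path.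

Lengths alone leave the progress of each bond open, so we turn to bond orders. By bond order is meant the Wiberg bond order in the IAO basis, by charge the IAO charge, at B3LYP-D3(BJ)/ma-def2-SVP (with p functions on hydrogen). The saddle point shows an S2-S8 bond order of 0.35 at the transition state and an S8-S9 bond order of 0.65. How far has each bond come? S2-S8 stands at 34% of its change in bond order, and S8-S9 stands at 36% of its change in bond order. Where between reactant and product does this saddle point lie? The two forming and breaking bonds have made 35% of their change in bond order on average, and the transition state is early.

Now your question about the electrons: which partner gives them? Partner A has given up 0.37 e of charge at the transition state, and partner B has taken up 0.37 e of charge at the transition state.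

What does it cost to bend each partner into its shape at the saddle point? Here the level is ωB97M-V/def2-TZVP//B3LYP-D3(BJ)/ma-def2-SVP (with p functions on hydrogen) in a conductor-like polarizable continuum model of water, energies are told in electronic energy and a barrier is measured from the complex of the two partners, save where something else is named; the geometries were optimised in that medium too. The electronic distortion energy of partner A at B3LYP-D3(BJ)/ma-def2-SVP (with p functions on hydrogen) in a conductor-like polarizable continuum model of water, 0.1 kcal/mol, is smaller than that of partner B, 8.7 kcal/mol. Against that cost stands an electronic interaction energy of -11.3 kcal/mol between the two distorted partners at the transition state at B3LYP-D3(BJ)/ma-def2-SVP (with p functions on hydrogen) in a conductor-like polarizable continuum model of water.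

How high is the barrier, then? The calculation gives a barrier that comes to 8.8 kcal/mol above the complex of the two partners, in electronic energy at ωB97M-V/def2-TZVP//B3LYP-D3(BJ)/ma-def2-SVP (with p functions on hydrogen) in a conductor-like polarizable continuum model of water. And where does the step end? The path closes with a reaction energy of -9.7 kcal/mol between the minima at the two ends of the path, in electronic energy at ωB97M-V/def2-TZVP//B3LYP-D3(BJ)/ma-def2-SVP (with p functions on hydrogen) in a conductor-like polarizable continuum model of water.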